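Question: how high is the barrier for the addition of `Br[c:8]1[cH:6][cH:3][cH:7]o1` to `[CH2:4]=[CH:9]C(=O)NC` giving `CNC(=O)[C@H]1C[C@@]2(Br)C=C[C@@H]1O2`, and on which conventions does the quoted value depend?

Start with the groups on the reacting atoms. C8 of the five-membered ring carries the bromine and is bonded to the ring oxygen. C7 is the other carbon next to that oxygen and bears a hydrogen. On the alkene, C9 carries the methylamide carbonyl group, while C4 is an unsubstituted methylene end. Two bonds form: C8-C4 forms and C7-C9 forms. In the same step C6-C3 rises to a double bond, and C4-C9 drops to a single bond. At the endo saddle point the reacting atoms make up a ring of six atoms.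

The forecaster reasoned that joining the bromine-bearing carbon to the methylene end was an unfavourable way to pair the polarization of the two partners. It reasoned that the barrier should therefore stand somewhat above that of an ordinary pairing. For the reaction energy, the forecaster argued that the bridged product and the loss of stabilization in the five-membered ring should limit the energy released.

An energy needs its convention: barriers are counted from the separated molecules; unless something else is named they are given in electronic energy, in the gas phase, at ωB97M-V/def2-TZVP//B3LYP-D3(BJ)/def2-SVP. On these terms the calculation finds a 17.6 kcal/mol barrier in electronic energy above the separated molecules at ωB97M-V/def2-TZVP//B3LYP-D3(BJ)/def2-SVP in the gas phase. Against that value, the blind forecast of 22.0 kcal/mol for the barrier in electronic energy above the separated molecules at ωB97M-V/def2-TZVP//B3LYP-D3(BJ)/def2-SVP in the gas phase lies 4.4 kcal/mol over the calculated value. The energy balance of the step is a reaction energy of -17.9 kcal/mol in electronic energy between the separate, relaxed molecules of the two sides at ωB97M-V/def2-TZVP//B3LYP-D3(BJ)/def2-SVP in the gas phase. The blind forecast of -15.0 kcal/mol for the reaction energy in electronic energy between the separate, relaxed molecules of the two sides at ωB97M-V/def2-TZVP//B3LYP-D3(BJ)/def2-SVP in the gas phase lies 2.9 kcal/mol over the calculated value.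

Now the starting point of the count. The two partners can meet in a complex ahead of the saddle point, and from there the climb comes out as a 22.2 kcal/mol barrier in electronic energy above the complex of the two partners at ωB97M-V/def2-TZVP//B3LYP-D3(BJ)/def2-SVP in the gas phase. At the geometry's own level, counted from the complex of the two partners the barrier in electronic energy at B3LYP-D3(BJ)/def2-SVP in the gas phase is 6.5 kcal/mol higher than counted from the separated molecules. One caution: in a basis of this size each partner borrows the other's basis functions once the two are close, which lowers the complex and the transition state by a few kcal/mol against the separated molecules (basis-set superposition).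

Next the level of theory, on unchanged geometries: the barrier in electronic energy above the separated molecules in the gas phase, always with the saddle point and the minima on both sides as optimised at B3LYP-D3(BJ)/def2-SVP, comes to 14.1 kcal/mol at B3LYP-D3(BJ)/def2-SVP, 13.2 kcal/mol at B3LYP-D3(BJ)/6-31G(d), 10.7 kcal/mol at PBE0-D3(BJ)/def2-SVP, 13.7 kcal/mol at PBE0-D3(BJ)/def2-TZVP and 17.6 kcal/mol at ωB97M-V/def2-TZVP. As for the smaller basis, going from B3LYP-D3(BJ)/def2-SVP to B3LYP-D3(BJ)/6-31G(d)//B3LYP-D3(BJ)/def2-SVP, in electronic energy in the gas phase, moves the barrier, counted from the separated molecules, by 0.9 kcal/mol, which counts as about the same. With the other functional, going from B3LYP-D3(BJ)/def2-SVP to PBE0-D3(BJ)/def2-SVP//B3LYP-D3(BJ)/def2-SVP, in electronic energy in the gas phase, lowers the barrier, counted from the separated molecules, by 3.4 kcal/mol. Finally, going from B3LYP-D3(BJ)/def2-SVP to PBE0-D3(BJ)/def2-TZVP//B3LYP-D3(BJ)/def2-SVP, in electronic energy in the gas phase, moves the barrier, counted from the separated molecules, by 0.5 kcal/mol, which counts as about the same.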